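Notes to self on the nitrile oxide plus butene cycloaddition. Start at the reactant end, with both partners still as drawn. One partner is `CC(=O)[C:5]#[N+:6][O-:3]`: an acetyl group sits on C5, C5 is triply bonded to N6, N6 carries the formal positive charge and O3 the formal negative one. The other partner is `C/[CH:1]=[CH:4]/C`, a trans alkene in which C1 and C4 each carry a methyl group and a hydrogen. The product is `CC(=O)[C:5]1=[N:6][O:3][C@H:4](C)[C@H:1]1C`, a five-membered ring with the acetyl group still on C5 and the two methyl groups on neighbouring ring carbons.

Reading off the drawings, two bonds form. C5-C1 is a new bond between the nitrile oxide carbon and an alkene carbon. O3-C4 is a new bond between the oxide oxygen and the other alkene carbon. Inside the partners, C5-N6 drops to a double bond and C1-C4 drops to a single bond. The reacting atoms C5, N6, O3, C4 and C1 form a ring of five atoms at the transition state.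

Questions to carry along the path. Where do the atoms stand, and what has been paid in energy, at the start of the stretch in which the bonds change? How high is the barrier? Where does the transition state lie? Do the two new bonds change together or one after the other?

Conventions, so I can read these notes later: energies are given in electronic energy at B3LYP-D3(BJ)/def2-SVP in the gas phase, unless something else is named, and a barrier is counted from the complex of the two partners. Also, the bond orders are of Wiberg's kind, in the IAO basis.

Now the start of the stretch. The things to look at are the two gaps between the partners, carbon to carbon and oxygen to carbon. In the calculation, 1% into the stretch of the path in which the bonds change, the electronic energy at B3LYP-D3(BJ)/def2-SVP in the gas phase stands at 7.5 kcal/mol above the complex of the two partners; C5-C1 is 2.52 Å long (bond order 0.06), O3-C4 is 2.80 Å long (0.04).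

Next thing to locate is the top. On the position of the saddle point, the transition state lies at 24% of the stretch of the path in which the bonds change. The climb itself comes out as an 11.2 kcal/mol barrier in electronic energy above the complex of the two partners at B3LYP-D3(BJ)/def2-SVP in the gas phase. A single-point energy on the same geometry gives a 13.8 kcal/mol barrier in electronic energy above the complex of the two partners at ωB97M-V/def2-TZVP//B3LYP-D3(BJ)/def2-SVP in the gas phase.

Past the top, the point worth inspecting is one on the product side, where the two ring-closing contacts can be read side by side for length and bond order. Computed there, 76% into the stretch of the path in which the bonds change, the electronic energy at B3LYP-D3(BJ)/def2-SVP in the gas phase stands at 18.1 kcal/mol below the complex of the two partners; C5-C1 is 1.57 Å long (bond order 0.91), O3-C4 is 2.02 Å long (0.61).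

That leaves the question of sequence for the two new bonds, which I take from the whole course of the bond orders and not from any single point. As for the sequence, along the path C5-C1 changes before O3-C4.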